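In the reactant `[CH2:1]=[C:9](F)[CH2:7][O:4][C:6](=[NH:8])C(F)(F)F`, C6 carries a trifluoromethyl group, the oxygen O4 and a doubly bonded nitrogen, N8, which bears one hydrogen. O4 links C6 to the methylene carbon C7. Next to C7 stands C9, which bears a fluorine atom and is doubly bonded to the terminal methylene carbon C1. In the product `[CH2:7]=[C:9](F)[CH2:1][NH:8][C:6](=[O:4])C(F)(F)F`, N8 sits on C1, C6 is a carbonyl carbon, and C7 has become the terminal methylene carbon. One bond forms, N8-C1, and one breaks, O4-C7. C6-O4 and C7-C9 each rise to a double bond, while N8-C6 and C9-C1 each drop to a single bond. At the saddle point the reacting atoms form a ring of six atoms, a chair.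

This saddle point and the minima on both sides were optimised at B3LYP-D3(BJ)/def2-SVP in the gas phase; every other level named here is a single point on those structures. How high is the barrier at each level? What reaction energy does each level give? And how far does each barrier stand from the one at the level of the optimisation?

Unless something else is named, an energy here is an electronic energy at B3LYP-D3(BJ)/def2-SVP in the gas phase, and a barrier is counted from the reactant at its lowest located minimum. The optimisation level itself gives a barrier of 35.6 kcal/mol in electronic energy above the reactant at its lowest located minimum at B3LYP-D3(BJ)/def2-SVP in the gas phase. With the basis set kept and the dispersion term left out, the step has a barrier of 38.5 kcal/mol in electronic energy above the reactant at its lowest located minimum at B3LYP/def2-SVP//B3LYP-D3(BJ)/def2-SVP in the gas phase. With the dispersion term kept and another basis set, the step has a barrier of 33.5 kcal/mol in electronic energy above the reactant at its lowest located minimum at B3LYP-D3(BJ)/6-31G(d)//B3LYP-D3(BJ)/def2-SVP in the gas phase. Another functional with another basis set yields a barrier of 41.4 kcal/mol in electronic energy above the reactant at its lowest located minimum at M06-2X/6-311+G(d,p)//B3LYP-D3(BJ)/def2-SVP in the gas phase. One further pairing of functional and basis set yields a barrier of 40.3 kcal/mol in electronic energy above the reactant at its lowest located minimum at ωB97M-V/def2-TZVP//B3LYP-D3(BJ)/def2-SVP in the gas phase.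

Now the reaction energies, in the same sequence of levels. The sequence opens with a reaction energy in electronic energy between the separate, relaxed molecules of the two sides at B3LYP-D3(BJ)/def2-SVP in the gas phase that comes to -19.9 kcal/mol. Next stands a reaction energy in electronic energy between the separate, relaxed molecules of the two sides at B3LYP/def2-SVP//B3LYP-D3(BJ)/def2-SVP in the gas phase that comes to -19.1 kcal/mol. The third entry is a reaction energy in electronic energy between the separate, relaxed molecules of the two sides at B3LYP-D3(BJ)/6-31G(d)//B3LYP-D3(BJ)/def2-SVP in the gas phase that comes to -18.4 kcal/mol. The fourth is a reaction energy in electronic energy between the separate, relaxed molecules of the two sides at M06-2X/6-311+G(d,p)//B3LYP-D3(BJ)/def2-SVP in the gas phase that comes to -16.7 kcal/mol. The sequence closes with a reaction energy in electronic energy between the separate, relaxed molecules of the two sides at ωB97M-V/def2-TZVP//B3LYP-D3(BJ)/def2-SVP in the gas phase that comes to -17.0 kcal/mol.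

What remains is the distance of each barrier from the starting figure. For the first single point, going from B3LYP-D3(BJ)/def2-SVP to B3LYP/def2-SVP//B3LYP-D3(BJ)/def2-SVP, in electronic energy in the gas phase, raises the barrier, counted from the reactant at its lowest located minimum, by 3.0 kcal/mol. For the second, going from B3LYP-D3(BJ)/def2-SVP to B3LYP-D3(BJ)/6-31G(d)//B3LYP-D3(BJ)/def2-SVP, in electronic energy in the gas phase, lowers the barrier, counted from the reactant at its lowest located minimum, by 2.1 kcal/mol. For the third, going from B3LYP-D3(BJ)/def2-SVP to M06-2X/6-311+G(d,p)//B3LYP-D3(BJ)/def2-SVP, in electronic energy in the gas phase, raises the barrier, counted from the reactant at its lowest located minimum, by 5.8 kcal/mol. For the fourth, going from B3LYP-D3(BJ)/def2-SVP to ωB97M-V/def2-TZVP//B3LYP-D3(BJ)/def2-SVP, in electronic energy in the gas phase, raises the barrier, counted from the reactant at its lowest located minimum, by 4.8 kcal/mol.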